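Which bonds have to be made and broken in `CO/[C:5](=[N:1]\C)[N-:7][N+:8]#[C:2]C(C)(C)C>>CO[c:5]1[n:1](C)[c:2](C(C)(C)C)[n:8][n:7]1`, and how high is the barrier of this step?

The step drawn here, read from left to right, is a ring closure of an N-imidoyl nitrile imine to a 4H-1,2,4-triazole.

One bond has to be made, C2-N1, and no bond has to be broken outright; the other changes are changes of bond order along the chain. Take the open chain of the reactant. C5 carries a methoxy group, is double-bonded to N1 and is single-bonded to N7. N1 carries a methyl group. N7 bears the formal negative charge and is joined to N8, which bears the formal positive charge. N8 is triple-bonded to C2, and C2 carries a tert-butyl group. N1 and C2 are the two atoms that meet. C2-N1 forms and closes a five-membered ring of C5, N1, C2, N8 and N7. In the same step C5-N1 drops to a single bond and N7-C5 rises to a double bond, while C2-N8 is triple in the reactant and double in the product as drawn with localized bonds. The product carries no formal charges, and N1 now bears three single bonds, to C5, to C2 and to its methyl group.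

In this class one molecule passes through the saddle point; level, geometries and harmonic frequencies: B3LYP-D3(BJ)/def2-SVP; an ideal gas, 298.15 K, 1 atm; barriers count from the reactant at its lowest located minimum. From electronic to Gibbs free energy a barrier adds three changes: zero-point energy, thermal enthalpy, and entropy times minus the temperature. +0.4 kcal/mol: that is the correction of this step, whose barrier is 4.9 kcal/mol in electronic energy and 5.3 kcal/mol in free energy. By itself the entropy term is +1.3 kcal/mol: on one molecule's way to the saddle point, translation and nearly all rotation stay as they were. 65 steps of the class are counted: their median correction is +0.6 kcal/mol, and four of five run from 0.0 kcal/mol to +1.2 kcal/mol; this step's correction lies inside that range. The class's lesson for a further step: electronic barrier plus 0.6 kcal/mol for the barrier in free energy; a margin of 0.6 kcal/mol covered at least four in five counted steps. Here: 4.9 kcal/mol plus 0.6 kcal/mol makes 5.5 kcal/mol, against 5.3 kcal/mol computed: 0.2 kcal/mol apart, inside the margin.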